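`C=[C:1](C(C)=O)[CH2:6][C:5](CN)=[O:8]`

Student: How high is the barrier when C1 moves from C6 to O8 in `C=C(CC(=O)CN)C(C)=O`, and what does the transition state look like?

Tutor: Let me begin where the forecaster began, with nothing but the drawn structures. On seeing them, the forecaster thought of a thermal shift in which one carbon walks from a carbon atom to an oxygen atom across the ketone. The forecaster reasoned that giving up a ketone for an enol ether should cost energy. From that it inferred that the transition state would lie toward the product side, with the breaking bond expected to be stretched and the forming bond expected to be advanced. The forecaster pictured a tight four-centre arrangement in which the migrating carbon would bridge between its old and its new partner. It reasoned that such a migration would lack a favourable pattern of orbital overlap, so the barrier should be very high. The forecaster thought that the acetyl group and the aminomethyl group would change nothing essential in this.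

Now read the structures yourself. The labelled reaction is `C=[C:1](C(C)=O)[CH2:6][C:5](CN)=[O:8]>>C=[C:1](C(C)=O)[O:8][C:5](CN)=[CH2:6]`. C1 is the alkene carbon that carries the acetyl group, and in the reactant it is joined to the methylene carbon C6. C6 is joined to the carbonyl carbon C5, which bears O8 and the aminomethyl group. In the step C1-O8 forms and C1-C6 breaks. C5-C6 rises to a double bond, and C5-O8 drops to a single bond. The product is `[CH2:6]=[C:5](CN)[O:8][C:1](=C)C(C)=O`. The reacting atoms C1, C6, C5 and O8 form a ring of four atoms at the transition state.

Take the geometry next, starting with the new bond. In the optimised saddle point we find C1-O8 measuring 1.71 Å at the transition state, against C1-O8 measuring 1.36 Å at the product end of the path. On this distance, the blind forecast of 1.90 Å for C1-O8 at the transition state was 0.19 Å too long. The old bond starts as C1-C6 measuring 1.50 Å at the reactant end of the path, and the saddle point has C1-C6 measuring 2.00 Å at the transition state. The forecast of 2.20 Å for C1-C6 was 0.20 Å too long.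

Your question was about the height of the climb, and that needs a convention: barriers are counted from the minimum at the reactant end of the path; unless something else is named they are given in electronic energy, in the gas phase, at ωB97M-V/def2-TZVP//B3LYP-D3(BJ)/def2-SVP. With that settled, the calculation gives a barrier of 84.4 kcal/mol in electronic energy above the minimum at the reactant end of the path at ωB97M-V/def2-TZVP//B3LYP-D3(BJ)/def2-SVP in the gas phase. For this quantity, the blind forecast of 60.0 kcal/mol for the barrier in electronic energy above the minimum at the reactant end of the path at ωB97M-V/def2-TZVP//B3LYP-D3(BJ)/def2-SVP in the gas phase was 24.4 kcal/mol too low. The step as a whole comes with a reaction energy of 22.0 kcal/mol in electronic energy between the minima at the two ends of the path at ωB97M-V/def2-TZVP//B3LYP-D3(BJ)/def2-SVP in the gas phase.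

What remains is the place of the saddle point between the two ends, and bond orders speak to that. A word on definitions: charges are IAO charges and bond orders are Wiberg bond orders in the IAO basis, at B3LYP-D3(BJ)/def2-SVP. The two bonds to C1 appear as C1-O8 with a bond order of 0.56 at the transition state and C1-C6 with a bond order of 0.50. The other two sides of the ring appear as C5-C6 with a bond order of 1.25 and C5-O8 with a bond order of 1.42. Expressed as progress, C1-O8 stands at 55% of its change in bond order, and C1-C6 stands at 51% of its change in bond order. Averaged, the two forming and breaking bonds have made 53% of their change in bond order on average. As to where that puts the saddle point, the blind forecast that the transition state would be late does not hold: this is a central transition state.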